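The forecaster reasoned from this drawing alone: `Br[C:2]([CH:4]=[CH2:6])=[CH2:8].Clc1ccccc1[CH:3]=[O:7]>>Clc1ccccc1[C@H:3]1[CH2:6][CH:4]=[C:2](Br)[CH2:8][O:7]1`. It thought the carbonyl group would be a poor match for a simple diene. As drawn, from left to right, this step is a hetero-Diels-Alder reaction of a diene with a heterodienophile. Partner A is `[CH2:6]=[CH:4][C:2](=[CH2:8])Br`, which bears C2, C4, C6 and C8, and partner B is `[O:7]=[CH:3]c1ccccc1Cl`, which bears C3 and O7.

Now I read the drawing for myself, atom by atom. Bromine sits on C2. Chlorine sits on the aryl ring, next to the carbon that bears the aldehyde group. Two bonds form: C6-C3 and C8-O7. C4-C2 rises to a double bond. C6-C4 and C2-C8 drop to single bonds. C3-O7 drops to a single bond. The product ring has six atoms: C3, C6, C4, C2, C8 and O7. I commit to that much from the drawing alone.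

The forecaster reasoned that the carbon-oxygen pi bond was strong. It thought the orbitals of that bond would sit low and be polarised. The forecaster judged that this step would be slow. It expected a barrier clearly above that of a parent all-carbon reaction. It thought the bromine on C2 would not help. The forecaster reasoned that polarisation would govern the two distances. It expected the nucleophilic diene end to attack the electrophilic carbonyl carbon first. The carbon-carbon bond should then be the more developed of the two. The forecaster argued that the oxygen lone pairs and the hard oxygen end would keep the carbon-oxygen distance long. The forecaster concluded that the transition state would be central along the path.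

Now I turn to the calculation. I want the geometry before any energy, and I take the forming bonds one at a time. The carbon end comes up now. The optimised structure has C6-C3 measuring 2.10 Å at the transition state. The forecast of 2.08 Å for C6-C3 proved 0.02 Å too short, which counts as a hit.

Now the oxygen end. The same structure shows C8-O7 measuring 1.94 Å. The forecast of 2.35 Å for C8-O7 proved 0.41 Å too long.

I need a yardstick for both distances. The finished ring supplies it, with C6-C3 measuring 1.54 Å at the product end of the path and C8-O7 measuring 1.42 Å.

What moves at the saddle point? The calculation locates a single imaginary frequency of 554i cm-1. Of the stretching of the two forming bonds in the imaginary mode, C6-C3 makes up 53%. Of the stretching of the two forming bonds in the imaginary mode, C8-O7 makes up 47%.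

Bond orders next. Charges are IAO charges and bond orders are Wiberg bond orders in the IAO basis, at B3LYP-D3(BJ)/def2-SVP. For the new bonds I read a C6-C3 bond order of 0.44 at the transition state and a C8-O7 bond order of 0.42. Partner A shows a C4-C2 bond order of 1.42, a C6-C4 bond order of 1.41 and a C2-C8 bond order of 1.41. Partner B shows a C3-O7 bond order of 1.40.

I convert those into progress along the path. C6-C3 stands at 44% of its change in bond order. C8-O7 stands at 44% of its change in bond order. Where does the saddle point sit on the path? The blind forecast that the transition state would be central holds: this is a central transition state.

Then the timing. C6-C3 and C8-O7 are about equally far along at the transition state, with a synchronicity of 0.99 at the transition state. Along the path the bonds change in one stage, and along the path C6-C3 and C8-O7 change together.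

I look at the charges at the two ends, each beside its starting value. For C8 the path runs from -0.29 e on C8 at the reactant end of the path to -0.13 e on C8 at the transition state. For C3 it runs from 0.25 e on C3 at the reactant end of the path to 0.15 e on C3 at the transition state.

Which orbital pair faces the narrower gap? The gap from the HOMO of partner A to the LUMO of partner B at B3LYP-D3(BJ)/def2-SVP, 4.6 eV, is smaller than the gap from the HOMO of partner B to the LUMO of partner A at B3LYP-D3(BJ)/def2-SVP, 5.9 eV.

Now the cost, and I fix the terms of the account. Unless something else is named, an energy here is an electronic energy at ωB97M-V/def2-TZVP on geometries from B3LYP-D3(BJ)/def2-SVP in the gas phase and a barrier is counted from the separated molecules.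

Reaching the saddle-point shapes costs energy on both sides: the electronic distortion energy of partner B at B3LYP-D3(BJ)/def2-SVP in the gas phase, 12.0 kcal/mol, is smaller than that of partner A, 27.7 kcal/mol. Against that stands an electronic interaction energy of -21.4 kcal/mol between the two distorted partners at the transition state at B3LYP-D3(BJ)/def2-SVP in the gas phase.

I look at the two ends of the drawing. Between them the calculation places a reaction energy that comes to -27.6 kcal/mol between the separate, relaxed molecules of the two sides, in electronic energy at ωB97M-V/def2-TZVP//B3LYP-D3(BJ)/def2-SVP in the gas phase.

One question remains, the height of the climb. With the geometry level alone I get a barrier of 18.2 kcal/mol above the separated molecules, in electronic energy at B3LYP-D3(BJ)/def2-SVP in the gas phase. The final answer is a barrier of 23.9 kcal/mol above the separated molecules, in electronic energy at ωB97M-V/def2-TZVP//B3LYP-D3(BJ)/def2-SVP in the gas phase. The blind forecast of 28.0 kcal/mol for the barrier in electronic energy above the separated molecules at ωB97M-V/def2-TZVP//B3LYP-D3(BJ)/def2-SVP in the gas phase proved 4.1 kcal/mol too high.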